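`COC(=O)C[C:6]#[N+:5][S-:7].CC(C)(C)[C:4]#[CH:9]`

Start with what sits on the reacting atoms. One partner is a nitrile sulfide: carbon C6 is triple-bonded to nitrogen N5, and sulfur S7 is bonded to that nitrogen. The drawing puts a formal plus charge on N5 and a formal minus charge on S7. C6 carries a methylene group, and that methylene links it to a methyl ester. The other partner is a terminal alkyne: C4 carries a tert-butyl group, and C9 carries a hydrogen. The reaction as drawn is `COC(=O)C[C:6]#[N+:5][S-:7].CC(C)(C)[C:4]#[CH:9]>>COC(=O)C[c:6]1[n:5][s:7][cH:9][c:4]1C(C)(C)C`.

The ester and the tert-butyl group keep all their own bonds and ride along as substituents. Every atom of the two reactants is found in the product, and nothing leaves. The carbon-nitrogen-sulfur chain and the two alkyne carbons all end up in the ring of the product.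

Which end of the alkyne goes to which end of the chain? The product as drawn answers that: C4, with its tert-butyl group, is joined to C6, and C9, with its hydrogen, is joined to S7. So two new bonds form, C6-C4 and S7-C9, and both form in the same step. The product is a neutral isothiazole, a five-membered ring with nitrogen and sulfur as neighbours. The formal charges of the drawn nitrile sulfide are gone from it. The two substituents stand on neighbouring ring carbons, and the hydrogen stays on the ring carbon bonded to sulfur. One saddle point connects the two partners with this ring.

Each number in a solvent rests on single points at the gas-phase geometries, in electronic energy at B3LYP-D3(BJ)/def2-SVP, and is set against the gas phase; the barrier is counted from the complex of the two partners; up to 0.5 kcal/mol counts as about the same. For this step the calculation finds a barrier of 21.2 kcal/mol in the gas phase. With the conductor-like model, acetonitrile raises the barrier by 0.2 kcal/mol; toluene leaves it unchanged to the tenth of a kcal/mol: both count as about the same as in the gas phase. With SMD, acetonitrile raises the barrier by 0.3 kcal/mol; toluene raises it by 0.5 kcal/mol: both count as about the same as in the gas phase. Which of the two continuum models is used, the conductor-like one or SMD, moves the barrier by no more than 0.5 kcal/mol for either solvent. Charges are IAO charges. The labelled atoms are C4 and C9 of the alkyne and C6, N5 and S7 of the nitrile sulfide, and the bonds that change at them are C6-C4 and S7-C9, which form, and C6-N5 and C4-C9, drawn triple in the reactants and as ring bonds in the product. The labelled atoms bear about as much charge, whatever its sign, at the transition state as at the reactant end of the path. Take 100 steps computed alike whose labelled atoms bear about as much charge, signs aside, at the transition state: acetonitrile in the conductor-like model lowers the barrier in 48 of them, leaves it about the same in 35 and raises it in 17; this step is among the 35 with about the same barrier; in SMD acetonitrile leaves this step's barrier about the same.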